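Let us read the drawing on the board, `CC(=O)N[c:7]1o[cH:4][cH:2][cH:6]1.FC(F)C[CH:9]=[O:1]>>CC(=O)N[C@@:7]12O[C@@H:4]([CH:2]=[CH:6]1)[C@H:9](CC(F)F)[O:1]2`, and begin with the groups. In the five-membered ring on the left, C7 carries the acetamido group and stands next to the ring oxygen. C4, on the other side of that oxygen, carries a hydrogen, and C2 and C6 complete the ring. In the second molecule, C9 is the aldehyde carbon: it is double-bonded to O1 and carries a hydrogen and a difluoroethyl group.

As drawn, from left to right, this step is a hetero-Diels-Alder reaction of a diene with a heterodienophile.

Two bonds form, C4-C9 and C7-O1. C9-O1 drops to a single bond, and C2-C6 rises to a double bond. At the saddle point the reacting atoms form a ring of six atoms, and the shape is exo.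

We locate that saddle point and the minima on both sides at B3LYP-D3(BJ)/def2-SVP, the geometry's own level. Two further levels, B3LYP-D3(BJ)/6-31G(d) and B3LYP-D3(BJ)/def2-TZVP, are single points on those geometries. How high is the barrier? How far does its number differ from one level to the next? And what reaction energy does each level give?

What follows is electronic energy at B3LYP-D3(BJ)/def2-SVP in the gas phase, with each barrier counted from the separated molecules, wherever nothing else is named.

We take the shifts ahead of the barriers. With B3LYP-D3(BJ)/def2-SVP as the reference, B3LYP-D3(BJ)/6-31G(d)//B3LYP-D3(BJ)/def2-SVP gives a barrier, counted from the separated molecules, that is 1.3 kcal/mol lower, in electronic energy in the gas phase. And the other single point? With B3LYP-D3(BJ)/def2-SVP as the reference, B3LYP-D3(BJ)/def2-TZVP//B3LYP-D3(BJ)/def2-SVP gives a barrier, counted from the separated molecules, that is 3.2 kcal/mol higher, in electronic energy in the gas phase.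

Now the barriers themselves, with the reference in front and the other two levels in the same order. Level after level on the same structures (the saddle point and the minima on both sides, from B3LYP-D3(BJ)/def2-SVP), the barrier in electronic energy above the separated molecules in the gas phase reads 14.7 kcal/mol at B3LYP-D3(BJ)/def2-SVP, 13.4 kcal/mol at B3LYP-D3(BJ)/6-31G(d) and 17.9 kcal/mol at B3LYP-D3(BJ)/def2-TZVP.

That leaves the two sides of the reaction, taken as separate molecules. On the geometry's own level, the calculation gives a 1.0 kcal/mol reaction energy between the separate, relaxed molecules of the two sides, in electronic energy at B3LYP-D3(BJ)/def2-SVP in the gas phase. Beside it we write a -1.1 kcal/mol reaction energy between the separate, relaxed molecules of the two sides, in electronic energy at B3LYP-D3(BJ)/6-31G(d)//B3LYP-D3(BJ)/def2-SVP in the gas phase. The third entry on the board is a 5.6 kcal/mol reaction energy between the separate, relaxed molecules of the two sides, in electronic energy at B3LYP-D3(BJ)/def2-TZVP//B3LYP-D3(BJ)/def2-SVP in the gas phase. Outside that comparison, ωB97M-V/def2-TZVP, which benchmarks usually find more accurate, gives this step a reaction energy of -4.5 kcal/mol on the same geometries. In electronic energy the step is therefore downhill, not uphill.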